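A: The forecaster saw the drawn structures, the list of bonds that change, and the level and medium. It saw no number from the calculation. The reactant is `CC(=O)CNN(C)O`, and the labelled reaction is `C[C:7](=O)[CH2:1][NH:3][N:6](C)[OH:9]>>C/[N:6]=[NH+:3]\[CH2-:1].C[C:7](=O)[OH:9]`.

B: What do the structures demand?

A: O9 sits on N6 as a hydroxyl group. C7 is the ketone carbon, joined to the methylene C1, which is joined to N3, which is joined to N6. C7-O9 forms. N6-O9 breaks. C1-C7 breaks. The acetyl group leaves with O9 as `C[C:7](=O)[OH:9]`, and the remainder is `[CH2-:1]/[NH+:3]=[N:6]\C`, drawn with a formal positive charge on N3 and a formal negative charge on C1. The reacting atoms O9, C7, C1, N3 and N6 make a ring of five atoms at the transition state.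

B: How did the forecaster get from there to a barrier?

A: The forecaster reasoned that the neighbouring groups would help only modestly. It thought that O9 could add to C7 and that the nitrogen-oxygen bond should be weak. The forecaster argued that a charge-separated product with no solvent around it should make the step uphill. It reasoned that breaking a carbon-carbon bond and a nitrogen-oxygen bond in a single event would demand heavy reorganisation, so it expected a high barrier.

B: And the geometry?

A: The forecaster inferred that the transition state should look like the products, because it expected them to lie above the reactant. It pictured the new carbon-oxygen bond as already fairly well formed, and it expected the nitrogen-oxygen bond to be stretched past its normal length.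

B: Now the saddle point itself. Which lengths does it have?

A: The calculation gives C7-O9 at 1.75 Å and C1-C7 at 1.61 Å and N6-O9 at 2.09 Å at the transition state. For reference, the calculation has N6-O9 at 1.45 Å at the reactant end of the path and C1-C7 at 1.53 Å.

B: How far has each bond changed?

A: A convention comes in here: the charges are IAO charges and the bond orders are of Wiberg's kind, in the IAO basis, at B3LYP-D3(BJ)/def2-SVP. By that count, N6-O9 stands at 72% of its change in bond order at the transition state, and C7-O9 stands at 41% of its change in bond order. For the carbon-carbon bond, C1-C7 stands at 14% of its change in bond order. Over the set, on average the three forming and breaking bonds stand at 42% of their change in bond order.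

B: Is there any pause along the way?

A: In the calculation along the path the bonds change in one stage.

B: Then the energies.

A: The convention is this: what follows is electronic energy at ωB97M-V/def2-TZVP on geometries from B3LYP-D3(BJ)/def2-SVP in the gas phase wherever nothing else is named, with each barrier counted from the minimum at the reactant end of the path. The calculation gives a barrier of 31.9 kcal/mol in electronic energy above the minimum at the reactant end of the path at ωB97M-V/def2-TZVP//B3LYP-D3(BJ)/def2-SVP in the gas phase. For the whole step it gives a reaction energy of -29.0 kcal/mol in electronic energy between the minima at the two ends of the path at ωB97M-V/def2-TZVP//B3LYP-D3(BJ)/def2-SVP in the gas phase. At this level and between these minima, the forecaster's guess that the step would be uphill does not hold.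

B: Item by item, then. The barrier?

A: On the barrier: the blind forecast of 58.0 kcal/mol for the barrier in electronic energy above the minimum at the reactant end of the path at ωB97M-V/def2-TZVP//B3LYP-D3(BJ)/def2-SVP in the gas phase came out 26.1 kcal/mol too high.

B: The position of the saddle point?

A: On the position: the blind forecast that the transition state would be late does not hold: the saddle point is central.

B: The two lengths?

A: On the forming bond: the blind forecast of 1.70 Å for C7-O9 at the transition state came out 0.05 Å too short, which counts as a hit. On the nitrogen-oxygen bond: the forecast of 1.95 Å for N6-O9 came out 0.14 Å too short, which counts as a hit.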